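The reactant `[CH:8]1=[N:7][C@H:6]2[CH2:3][C@H:9]2[O:2]1` is a bicycle of two fused rings. The five-membered ring holds O2, C8, N7, C6 and C9, with a double bond drawn between N7 and C8 and a hydrogen on C8. The three-membered ring is made of C3, C6 and C9, with C3 as a methylene group. O2 is bonded to C9, and N7 is bonded to C6. The product `[CH2:3]=[CH:9]/[CH:6]=[N:7]\[CH:8]=[O:2]` is an open chain: a formyl group on nitrogen, a carbon-nitrogen double bond, and a terminal vinyl group. Two sigma bonds must go. C3-C6 breaks, and C9-O2 breaks. In the drawn structures C3-C9 rises to a double bond, O2-C8 rises to a double bond, C8-N7 drops to a single bond, and N7-C6 rises to a double bond. The six reacting atoms O2, C8, N7, C6, C3 and C9 form a ring in the transition state.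

From the structures alone, the forecaster mistook the carbon-oxygen bond for the weakest sigma bond of the ring, though the strained cyclopropane bonds are weaker, and so reasoned that this bond would stretch before the carbon-carbon bond. It reasoned that C9 would then become electron-poor, so that the three-membered ring should open in response. The forecaster pictured a single saddle point with the two cleavages spread over two stages. The forecaster thought that the bonds to be broken were weak and that the six-centre arrangement would be accessible, but that giving up two sigma bonds should still cost energy. The transition state was expected to be central.

Two conventions come before the numbers: unless something else is named, an energy here is an electronic energy at B3LYP-D3(BJ)/def2-SVP in the gas phase, and a barrier is counted from the minimum at the reactant end of the path, and the bond orders are of Wiberg's kind, in the IAO basis.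

The place to look on the path is its top, where both sigma bonds of the six-atom ring are stretched. The calculation gives the following: at 51% of the stretch of the path in which the bonds change the electronic energy at B3LYP-D3(BJ)/def2-SVP in the gas phase is 44.7 kcal/mol above the minimum at the reactant end of the path, with C3-C6 at 2.08 Å (bond order 0.45), C9-O2 at 1.80 Å (0.51). For the height of this step the calculation gives a barrier of 44.7 kcal/mol in electronic energy above the minimum at the reactant end of the path at B3LYP-D3(BJ)/def2-SVP in the gas phase, and beside it a barrier of 48.7 kcal/mol in electronic energy above the minimum at the reactant end of the path at ωB97M-V/def2-TZVP//B3LYP-D3(BJ)/def2-SVP in the gas phase. On the height, the blind forecast of 27.0 kcal/mol for the barrier in electronic energy above the minimum at the reactant end of the path at B3LYP-D3(BJ)/def2-SVP in the gas phase came out 17.7 kcal/mol too low.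

How is the change of the two breaking bonds spread over the path? By the calculation, C3-C6 reaches half of its change at 49% of the stretch of the path in which the bonds change, and C9-O2 reaches half of its change at 52% of that stretch. On the sequence, the blind forecast that C9-O2 would change before C3-C6 along the path stays open: the calculation does not settle it. On the number of stages, the forecast that the path would run in two stages does not hold: the path runs in one stage. On the place of the saddle point, the forecast that the transition state would be central holds: judged by how far the bond changes have come, the transition state is central.

What remains to inspect is the product end of the stretch, where the chain of the product should be recognisable in the two separations. According to the calculation, at 95% of the stretch of the path in which the bonds change the electronic energy at B3LYP-D3(BJ)/def2-SVP in the gas phase is 21.9 kcal/mol above the minimum at the reactant end of the path, with C3-C6 at 2.28 Å (bond order 0.06), C9-O2 at 2.19 Å (0.09).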